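`[cH:3]1[cH:9][n:10][n:6][cH:5][n:4]1.CC(=O)[C:1](C)=[CH2:11]>>CC(=O)[C@@:1]1(C)[C@@H:9]2[CH:3]=[N:4][C@@H:5]([N:6]=[N:10]2)[CH2:11]1`

`[cH:3]1[cH:9][n:10][n:6][cH:5][n:4]1.CC(=O)N[C:1](C)=[CH2:11]>>CC(=O)N[C@:1]1(C)[C@H:9]2[CH:3]=[N:4][C@H:5]([N:6]=[N:10]2)[CH2:11]1`

The two reactions shown share their class: either one, taken from left to right as drawn, is a Diels-Alder reaction of an azine with an alkene or allene.

Note to self: the acetyl member and the acetamido member have the same azine on the left-hand side, a six-membered ring running C3, C9, N10, N6, C5, N4. Beside it in each stands an alkene with the double bond C1-C11, where C11 is a methylene end and C1 carries a methyl group plus one further group. The right-hand side of each is one bicyclic molecule: C9 and C5 are the bridgeheads, joined by three two-atom bridges, C3 with N4, N10 with N6, and C1 with C11. Two bonds form, C9-C1 and C5-C11. No pair of bonded atoms comes apart. C1-C11 drops to a single bond; C9-N10, N6-C5, C3-C9 and C5-N4 each drop to a single bond; N10-N6 and C3-N4 each rise to a double bond. The one group changed is the one on C1. In the acetyl member it is an acetyl group, bonded to C1 through its carbonyl carbon. In the acetamido member it is an acetamido group, bonded to C1 through its nitrogen, with the carbonyl carbon on that nitrogen. On each side the group sits on C1, itself an atom whose bonds change.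

Reaction energies are ranked with their signs, the more negative being the lower, and not ranked at 1.0 kcal/mol or less apart; what is compared throughout is the electronic reaction energy in the gas phase; for both members the reaction energy is taken between the separate, relaxed molecules of the two sides, right-hand side less left-hand side; the four numbers rest on the structures optimised at B3LYP-D3(BJ)/def2-SVP.

At M06-2X/def2-TZVP the reaction energy of the acetyl member is -13.1 kcal/mol and that of the acetamido member -13.6 kcal/mol; neither is named as the lower, since 0.5 kcal/mol is too close to call.

At ωB97M-V/def2-TZVP the acetyl member shows a reaction energy of -16.2 kcal/mol, the acetamido member one of -17.3 kcal/mol: a difference of 1.1 kcal/mol, and the acetamido member lies lower.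

The acetamido member's reaction energy less the acetyl member's equals the energy of an exchange on paper, in which the acetamido member's reaction runs forwards and the acetyl member's backwards.

On going from M06-2X/def2-TZVP to ωB97M-V/def2-TZVP the reaction energy of the acetyl member shifts by -3.1 kcal/mol, the one of the acetamido member by -3.7 kcal/mol; with its sign, the difference is -0.5 kcal/mol before and -1.1 kcal/mol after the change, 0.6 kcal/mol apart.

For this class the count runs over 319 pairs, which draw on 277 reactions: signs aside, the median is 2.9 kcal/mol for a reaction energy's shift and 0.3 kcal/mol for a difference's change, and 0.7 kcal/mol bounds the change in eight pairs out of ten; for the 234 pairs that can be ranked at M06-2X/def2-TZVP, the ranking at ωB97M-V/def2-TZVP is the same in 206, reversed in none and too close to call in 28; the pairs counted for the class include this pair.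

For one more pair from the class, the difference at ωB97M-V/def2-TZVP can be put equal to the one at M06-2X/def2-TZVP, a rule that is off by 0.7 kcal/mol or less eight times out of ten; the lower member stays the lower in 206 of 234 pairs that can be ranked; for a single reaction energy the median shift is 2.9 kcal/mol: at least twice a difference's 0.3 kcal/mol; what is measured is the change of level, not the error of either level.

Held against that rule, this pair's difference changes by 0.6 kcal/mol, within the rule's 0.7 kcal/mol; no ranking can be given at M06-2X/def2-TZVP; at ωB97M-V/def2-TZVP the acetamido member is the lower.

How often such an estimate holds was counted on some computed cases of the class; for further cases it may hold less often.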